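Trust nothing that has not been checked, and begin with what the drawing itself shows: `[CH:7]#[N+:1][S-:6].N#CC[C:3]1=[CH:5]CCCC1>>N#CC[C@:3]12CCCC[C@H:5]1[CH:7]=[N:1][S:6]2`. On the left stands a chain of three atoms: C7, N1 and S6. C7 carries one hydrogen and is drawn with a triple bond to N1. N1 bears the positive formal charge, and S6, at the other end of the chain, bears the negative one. The second partner, `N#CC[C:3]1=[CH:5]CCCC1`, has a ring of six atoms with one double bond in it. That double bond joins C3 and C5. C3 holds a methylene group that carries the cyano group, and C3 has no hydrogen of its own. C5 holds one hydrogen. Each of the two also has a ring methylene as a neighbour.

As drawn, from left to right, this step is a 1,3-dipolar cycloaddition of a nitrile sulfide to an alkene.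

The right-hand side shows what has to change. C7-C5 forms and S6-C3 forms, so a new ring closes through C3, C5, C7, N1 and S6, and it shares C5-C3 with the old ring. C5-C3 drops to a single bond. C7-N1, triple on the left, is drawn double on the right. C3 ends with bonds to four heavy atoms, S6 among them, and C5 keeps its hydrogen. That much is drawing; the rest has to be tested against the calculation.

What follows is electronic energy at B3LYP-D3(BJ)/def2-SVP in the gas phase wherever nothing else is named, with each barrier counted from the complex of the two partners. The bond orders are of Wiberg's kind, in the IAO basis and the charges are IAO charges.

Which lengths do C7-C5 and S6-C3 have on the climb? 24% into the stretch of the path in which the bonds change, the electronic energy at B3LYP-D3(BJ)/def2-SVP in the gas phase stands at 13.2 kcal/mol above the complex of the two partners; C7-C5 is 2.24 Å long (bond order 0.26), S6-C3 is 2.88 Å long (0.18). Where does the transition state lie? The transition state comes at 27% of the stretch of the path in which the bonds change. Early or late? Judged by how far the bond changes have come at the transition state, 27% on average (under 40% early, over 60% late), the transition state is early; the per cent of the stretch says where it lies on the way, which is another measure. How high is that saddle point? The calculation gives a barrier of 13.3 kcal/mol in electronic energy above the complex of the two partners at B3LYP-D3(BJ)/def2-SVP in the gas phase. Beside it stands a barrier of 16.8 kcal/mol in electronic energy above the complex of the two partners at ωB97M-V/def2-TZVP//B3LYP-D3(BJ)/def2-SVP in the gas phase. The path runs in one stage.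

And beyond the barrier, what lengths do C7-C5 and S6-C3 have? 97% into the stretch of the path in which the bonds change, the electronic energy at B3LYP-D3(BJ)/def2-SVP in the gas phase stands at 25.6 kcal/mol below the complex of the two partners; C7-C5 is 1.53 Å long (bond order 0.98), S6-C3 is 2.14 Å long (0.84). The point at 97% of that stretch is not the path's end: its energy stands 14.0 kcal/mol above the minimum at the product end of the path. The step comes with a -39.6 kcal/mol reaction energy in electronic energy between the minima at the two ends of the path at B3LYP-D3(BJ)/def2-SVP in the gas phase. This step's reaction energy is better taken from ωB97M-V/def2-TZVP, which on the same geometries gives -48.2 kcal/mol.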